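Let us put the reaction on the board and read it slowly: `C[C:6](O)=[O:5].[H]/N=[C:7](/N)[N:4](N)N>>[H]/N=[C:7](/N)[O:5][C:6](C)(O)[N:4](N)N`. On the left we have acetic acid, where C6 carries a methyl group and a hydroxyl group and holds O5 by a double bond. Its partner has nitrogen all around its centre: C7 bears one nitrogen by a double bond, a second nitrogen by a single bond, and N4 by a single bond, and N4 itself bears two other nitrogens. On the right, C6 carries the methyl group, the hydroxyl group, N4 with its two nitrogens, and O5. O5 now links C6 to C7, and C7 keeps its other two nitrogens. So two bonds must form, C6-N4 and O5-C7, one must break, N4-C7, and C6-O5 drops to a single bond. N4 ends up on C6 and O5 ends up on C7. At the transition state the reacting atoms C6, O5, C7 and N4 make up a ring of four atoms.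

What should we expect from these structures alone? The forecaster reasoned that the carbonyl carbon C6 was ready to accept a nucleophile. It mistook N4 for the most nucleophilic centre on offer, even with its lone pair damped by conjugation with C7; in fact the imine nitrogen on C7 is more nucleophilic. It thought that O5 would be a poor nucleophile until the carbonyl had been attacked. So C6-N4 should change before O5-C7, and that attack should leave C7 strongly electrophilic. The forecaster pictured O5 swinging onto C7 only after that, with N4-C7 giving way. The forecaster expected the path to run in two stages. It expected the transition state to be central. The forecaster argued that the ring of four atoms would be costly, and that the loss of conjugation at N4 and the tetrahedral carbon with three heteroatoms would add to the cost. It concluded that nothing would offset that cost.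

Now we walk the path, and we need two conventions for that. Barriers are counted from the complex of the two partners; unless something else is named they are given in electronic energy, in the gas phase, at B3LYP-D3(BJ)/def2-SVP. Also, by bond order is meant the Wiberg bond order in the IAO basis, by charge the IAO charge. We keep our eyes on three distances all the way: the contact between C6 and N4, the contact between O5 and C7, and the bond N4-C7. Here is where the atoms stand near the start of the stretch we care about. 2% into the stretch of the path in which the bonds change, the electronic energy at B3LYP-D3(BJ)/def2-SVP in the gas phase stands at 15.7 kcal/mol above the complex of the two partners; C6-N4 is 2.30 Å long (bond order 0.10), O5-C7 is 2.53 Å long (0.01), N4-C7 is 1.45 Å long (0.98).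

Next we go to the top of the climb. Where does the saddle point sit on this stretch? The transition state lies at 51% of the stretch of the path in which the bonds change. How long are our three bonds there? 51% into the stretch of the path in which the bonds change, the electronic energy at B3LYP-D3(BJ)/def2-SVP in the gas phase stands at 54.5 kcal/mol above the complex of the two partners; C6-N4 is 1.64 Å long (bond order 0.71), O5-C7 is 1.91 Å long (0.35), N4-C7 is 1.80 Å long (0.51). Two of these are the new bonds, and C6-N4 is further along than O5-C7 at the transition state. The blind forecast that the transition state would be central holds: judged by how far the bond changes have come, the transition state is central. As to the sequence, the forecast that C6-N4 would change before O5-C7 along the path has the numbers leaning in its favour: they put C6-N4 ahead, though not by enough on every measure for a firm call.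

How high is that saddle point? The climb comes out as a barrier in electronic energy above the complex of the two partners at B3LYP-D3(BJ)/def2-SVP in the gas phase that comes to 54.5 kcal/mol. Beside it stands a barrier in electronic energy above the complex of the two partners at ωB97M-V/def2-TZVP//B3LYP-D3(BJ)/def2-SVP in the gas phase that comes to 54.8 kcal/mol. The height next: the blind forecast of 33.0 kcal/mol for the barrier in electronic energy above the complex of the two partners at B3LYP-D3(BJ)/def2-SVP in the gas phase came out 21.5 kcal/mol too low. The blind forecast that the path would run in two stages does not hold: the path has a single stage.

Now we pass over to the other side of the saddle point and look at the same three bonds once more. 99% into the stretch of the path in which the bonds change, the electronic energy at B3LYP-D3(BJ)/def2-SVP in the gas phase stands at 26.5 kcal/mol above the complex of the two partners; C6-N4 is 1.45 Å long (bond order 0.96), O5-C7 is 1.40 Å long (0.94), N4-C7 is 2.31 Å long (0.05). The point at 99% of that stretch is not the path's end: its energy stands 13.1 kcal/mol above the minimum at the product end of the path. The calculation then gives a reaction energy of 13.4 kcal/mol in electronic energy between the minima at the two ends of the path at B3LYP-D3(BJ)/def2-SVP in the gas phase.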